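`C/[CH:5]=[CH:8]/[CH2:6][B-:7](F)(F)[N+:2](C1CC1)=[CH2:9]`

What does an isopropyl group in place of a cyclopropyl group on N2 do to the barrier of the rearrangement `C/[CH:5]=[CH:8]/[CH2:6][B-:7](F)(F)[N+:2](C1CC1)=[CH2:9]>>C[C@H:5]([CH2:9][N:2](C1CC1)[B:7](F)F)[CH:8]=[CH2:6]`?

The answer starts from the drawn structures. The cyclopropyl member is `[CH2:9]=[N+:2](C1CC1)[B-:7](F)(F)[CH2:6]/[CH:8]=[CH:5]/C` and the isopropyl member is `[CH2:9]=[N+:2](C(C)C)[B-:7](F)(F)[CH2:6]/[CH:8]=[CH:5]/C`; they differ in the group on N2 and in nothing else. In the step, C5-C9 forms and C6-B7 breaks, while C8-C6 rises to a double bond and C5-C8 drops to a single bond. N2-C9 drops to a single bond as well. N2 carries the varied group and neither gains nor loses a neighbour. It is bonded to C9, which gains a bond, and to B7, which loses one. The varied group thus sits next to two atoms whose bonds are made or broken, one atom removed from each.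

How high is the barrier in each member, and what does the change on N2 do to it? Energies come in here: unless something else is named, an energy here is an electronic energy at ωB97M-V/def2-TZVP on geometries from B3LYP-D3(BJ)/def2-SVP in the gas phase and a barrier is counted from the reactant at its lowest located minimum. With that convention, going from the cyclopropyl member to the isopropyl member raises the barrier in electronic energy above the reactant at its lowest located minimum at ωB97M-V/def2-TZVP//B3LYP-D3(BJ)/def2-SVP in the gas phase by 1.1 kcal/mol, from 9.5 kcal/mol to 10.6 kcal/mol.

Now the transition state of each member. In the cyclopropyl member the reacting atoms form a ring of six atoms, a chair, and in the isopropyl member they form a ring of six atoms, a chair. By bond order is meant the Wiberg bond order in the IAO basis, at B3LYP-D3(BJ)/def2-SVP. As for the place of the saddle point on the path, the transition state is early in both members.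

C9 is a neighbour of N2. How far has C5-C9 come in each member? B7 is the other neighbour of N2. How far has C6-B7 come, and how evenly do the two bonds change? The two members are about the same in the mean share of their change in bond order that the two forming and breaking bonds have made, the share of its change in bond order that C5-C9 has made, the share of its change in bond order that C6-B7 has made and the synchronicity, all at the transition state.

Where does the step end? The products are `C=C[C@H](C)CN(B(F)F)C1CC1` and `C=C[C@@H](C)CN(B(F)F)C(C)C`, and the reaction energy in electronic energy between the reactant and the product, each at its lowest located minimum at ωB97M-V/def2-TZVP//B3LYP-D3(BJ)/def2-SVP in the gas phase for the isopropyl member, -22.6 kcal/mol, is higher than that for the cyclopropyl member, -25.7 kcal/mol.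

One more look at the barriers closes the answer. The barrier in electronic energy above the reactant at its lowest located minimum at B3LYP-D3(BJ)/def2-SVP in the gas phase for the cyclopropyl member, 6.6 kcal/mol, and that for the isopropyl member, 7.5 kcal/mol, are about the same.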